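`C[N:5](N[CH:4]=[O:6])[C:2]#N`

Look at the ring of atoms in which everything happens. You can trace it with a finger: N5, C4, O6 and C2, four atoms in all. Here is the reactant with its labels, `C[N:5](N[CH:4]=[O:6])[C:2]#N`, and here is where it is going, `C[N:5]1N[C@@H:4]1[O:6][C:2]#N`.

What can you read off the drawings alone? In the reactant N5 carries a methyl group, the cyano carbon C2 and a neighbouring nitrogen, and that nitrogen holds the formyl carbon C4, which is doubly bonded to O6. In the product N5, its neighbouring nitrogen and C4 make up a three-membered ring, and the cyano group now hangs on O6. Go through the bonds one at a time. N5-C4 forms. C2-O6 forms. N5-C2 breaks. C4-O6 drops to a single bond. The cyano group is handed from nitrogen to oxygen while the small ring closes.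

That leaves you with questions the drawings cannot answer. Do these bonds change one after the other, and if so in which sequence? Where on the path does the transition state lie? How high is the barrier?

Two conventions, then we walk. On the bonds: by bond order is meant the Wiberg bond order in the IAO basis, by charge the IAO charge. On the energies: unless something else is named, an energy here is an electronic energy at B3LYP-D3(BJ)/def2-SVP in the gas phase, and a barrier is counted from the minimum at the reactant end of the path.

Start on the reactant side of the path and keep your eye on three things: the gap between N5 and C4, the gap between C2 and O6, and the bond that still holds the cyano carbon on N5. In the calculation, at 24% of the stretch of the path in which the bonds change the electronic energy at B3LYP-D3(BJ)/def2-SVP in the gas phase is 61.0 kcal/mol above the minimum at the reactant end of the path, with N5-C4 at 1.72 Å (bond order 0.37), C2-O6 at 2.10 Å (0.10), N5-C2 at 1.39 Å (1.05).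

Now move on toward the top. Watch the same three contacts, and ask yourself what the cyano carbon is attached to when it stands between its old partner and its new one. Where is the saddle point? The computed path says that the transition state lies at 59% of the stretch of the path in which the bonds change. Stop there and look at the four-atom ring again: at 59% of the stretch of the path in which the bonds change the electronic energy at B3LYP-D3(BJ)/def2-SVP in the gas phase is 82.8 kcal/mol above the minimum at the reactant end of the path, with N5-C4 at 1.47 Å (bond order 0.84), C2-O6 at 1.61 Å (0.62), N5-C2 at 1.57 Å (0.72).

What about the sequence? For ring closure against the oxygen contact, along the path N5-C4 changes before C2-O6. For ring closure against the departing bond, along the path N5-C4 changes before N5-C2.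

And the height of it all? The path's own top amounts to an 82.8 kcal/mol barrier in electronic energy above the minimum at the reactant end of the path at B3LYP-D3(BJ)/def2-SVP in the gas phase. Taking the same geometries to the second method yields a 75.9 kcal/mol barrier in electronic energy above the minimum at the reactant end of the path at ωB97M-V/def2-TZVP//B3LYP-D3(BJ)/def2-SVP in the gas phase.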